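`C1CC[CH:6]=[N+:7]([O-:9])C1.c1coc([C:4]#[N:5])n1`

The bonds change in a ring of five atoms, C6, N7, O9, C4 and N5, and the drawing to read them from is `C1CC[CH:6]=[N+:7]([O-:9])C1.c1coc([C:4]#[N:5])n1>>c1coc([C:4]2=[N:5][C@@H:6]3CCCC[N:7]3[O:9]2)n1`. As drawn, from left to right, this step is a 1,3-dipolar cycloaddition of a nitrone to a cyano group. Partner A is `[O-:9][N+:7]1=[CH:6]CCCC1`, which bears C6, N7 and O9, and partner B is `[N:5]#[C:4]c1ncco1`, which bears C4 and N5.

What can be read off before any calculation? Partner A is a six-membered ring. C6 carries one hydrogen and is doubly bonded to N7, which bears a formal positive charge and O9, with its formal negative charge. Partner B has a five-membered ring holding one oxygen and one nitrogen. The cyano group stands on the ring carbon between those two atoms. As drawn, two bonds form, C6-N5 and O9-C4. C6-N7 drops to a single bond, and N5-C4 goes from triple to double.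

A sceptic now asks several things. How far apart are the atoms of each new bond at the saddle point? How much bond exists there? Which partner gives up electrons? And what does the climb cost?

Take the geometry. The optimised structure has a single imaginary frequency of 398i cm-1, and in it stand C6-N5 at 2.11 Å and O9-C4 at 1.78 Å at the transition state. Which atoms carry that mode? C6-N5 makes up 37% of the stretching of the two forming bonds in the imaginary mode, and O9-C4 makes up 63% of the stretching of the two forming bonds in the imaginary mode. For scale, the product end has a C6-N5 distance of 1.46 Å at the product end of the path and an O9-C4 distance of 1.36 Å.

A distance says nothing directly about bonding, so bond orders have to be brought in. Charges are IAO charges and bond orders are Wiberg bond orders in the IAO basis, at B3LYP-D3(BJ)/def2-SVP. The calculation has C6-N5 with a bond order of 0.36 at the transition state and O9-C4 with a bond order of 0.51. C6-N5 has covered 36% of the way to its product bond order, and O9-C4 has covered 48% of the way to its product bond order. What of the bonds already drawn? Here the saddle point has C6-N7 with a bond order of 1.39, N5-C4 with a bond order of 2.31 and O9-N7 with a bond order of 1.10.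

Where between reactants and product does this structure lie? The saddle point is central, and along the path the bonds change in one stage.

Next, the direction of charge flow. Partner A has given up 0.18 e of charge at the transition state, and partner B has taken up 0.18 e of charge at the transition state.

Only now comes the question of height. Unless something else is named, barriers are counted from the separated molecules and given in electronic energy with zero-point energy, in the gas phase, at ωB97M-V/def2-TZVP//B3LYP-D3(BJ)/def2-SVP. The calculation arrives at a barrier of 9.3 kcal/mol above the separated molecules, in electronic energy with zero-point energy at ωB97M-V/def2-TZVP//B3LYP-D3(BJ)/def2-SVP in the gas phase. What does bending each partner cost, and what does their contact return? The 18.8 kcal/mol of electronic energy to distort partner A, the 13.2 kcal/mol of electronic energy to distort partner B and the electronic interaction energy of -26.0 kcal/mol between them add up to the barrier of 6.0 kcal/mol in electronic energy above the separated molecules at B3LYP-D3(BJ)/def2-SVP in the gas phase.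

Where does the step end? It ends at a -25.7 kcal/mol reaction energy between the separate, relaxed molecules of the two sides, in electronic energy with zero-point energy at ωB97M-V/def2-TZVP//B3LYP-D3(BJ)/def2-SVP in the gas phase.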